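The question asks how high the barrier of the step `COC(OC)[C:5]1=[CH:4][CH:2]=[CH:9][C:7](C)(C)[S:1]1>>COC(OC)[C:5](/[CH:4]=[CH:2]\[CH:9]=[C:7](C)C)=[S:1]` stands at each of three levels of theory, all on the same optimised structures.

S1-C7 is the one bond that has to break. No pair of atoms that is unbonded in the reactant becomes bonded in the product. The other changes lie in the bonds of the ring skeleton: S1-C5 rises to a double bond, C7-C9 rises to a double bond, and C2-C4 rises to a double bond, while C9-C2 drops to a single bond and C4-C5 drops to a single bond. As drawn, the reactant is a six-membered ring of S1, C5, C4, C2, C9 and C7, with two methyl groups on C7 and the dimethoxymethyl group on C5. In the product, S1 is the terminal atom on C5, and C7 is the dimethyl end of the chain.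

The step drawn here, read from left to right, is a six-electron ring opening of a 2H-thiopyran, in which the bond from sulfur to the saturated ring carbon breaks, to an open-chain thiocarbonyl compound with a cis middle double bond.

The saddle point and the minima on both sides were optimised at B3LYP-D3(BJ)/def2-SVP in gas phase. Every other level here is a single point on those structures. How high is the saddle point above the ring? What reaction energy separates the ring from the open chain? How far do these numbers differ from level to level?

Throughout this answer, energies are given in electronic energy at B3LYP-D3(BJ)/def2-SVP in the gas phase, unless something else is named, and a barrier is counted from the reactant at its lowest located minimum. Opening the ring takes a barrier of 24.6 kcal/mol above the reactant at its lowest located minimum, in electronic energy at B3LYP-D3(BJ)/def2-SVP in the gas phase. Between the two ends of the step, the calculation finds a 13.2 kcal/mol reaction energy between the reactant and the product, each at its lowest located minimum, in electronic energy at B3LYP-D3(BJ)/def2-SVP in the gas phase.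

The basis set changes next, with B3LYP-D3(BJ)/6-31G(d) as the single point. For the saddle point, this single point yields a barrier of 23.9 kcal/mol above the reactant at its lowest located minimum, in electronic energy at B3LYP-D3(BJ)/6-31G(d)//B3LYP-D3(BJ)/def2-SVP in the gas phase. For the step from ring to open chain, it yields a 12.1 kcal/mol reaction energy between the reactant and the product, each at its lowest located minimum, in electronic energy at B3LYP-D3(BJ)/6-31G(d)//B3LYP-D3(BJ)/def2-SVP in the gas phase. In electronic energy in the gas phase, the change from B3LYP-D3(BJ)/def2-SVP to B3LYP-D3(BJ)/6-31G(d)//B3LYP-D3(BJ)/def2-SVP moves the barrier, counted from the reactant at its lowest located minimum, by 0.7 kcal/mol, which counts as about the same.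

One more single point on the same structures remains. The saddle point now stands at a barrier of 31.6 kcal/mol above the reactant at its lowest located minimum, in electronic energy at M06-2X/def2-TZVP//B3LYP-D3(BJ)/def2-SVP in the gas phase. The step from ring to open chain comes out with a 19.1 kcal/mol reaction energy between the reactant and the product, each at its lowest located minimum, in electronic energy at M06-2X/def2-TZVP//B3LYP-D3(BJ)/def2-SVP in the gas phase. In electronic energy in the gas phase, the change from B3LYP-D3(BJ)/def2-SVP to M06-2X/def2-TZVP//B3LYP-D3(BJ)/def2-SVP raises the barrier, counted from the reactant at its lowest located minimum, by 7.0 kcal/mol.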